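The ring of atoms in which the bonds change in `CC[C:8](C)=[N+:2]=[N-:6].Cl[C:5]#[CH:4]>>CC[C@:8]1(C)[N:2]=[N:6][CH:4]=[C:5]1Cl` has five members at the saddle point: C8, N2 and N6 of the diazo compound and C4 and C5 of the alkyne. Read as drawn, the diazo compound carries a chain of three atoms, C8, N2 and N6, with a formal positive charge on N2 and a formal negative charge on N6. C8 bears a methyl group and an ethyl group and no hydrogen. The alkyne has two carbons joined by a triple bond: C5 bears the chlorine and C4 bears the hydrogen. The two ends of the chain, C8 and N6, are the atoms that meet the alkyne, and the drawn product shows which end goes where. C8-C5 forms between the diazo carbon and the carbon that bears the chlorine, and N6-C4 forms between the terminal nitrogen and the carbon that bears the hydrogen. Two bonds form in this step and none breaks, so every atom of both partners stays in the product. C8-N2 drops to a single bond, and C5-C4 drops to a double bond. The product as drawn is a five-membered ring of C8, N2, N6, C4 and C5, with a double bond between N2 and N6 and another between C4 and C5. Its formal charges are gone: N2 and N6 are neutral as drawn. C8 now has four single bonds, to the methyl group, the ethyl group, N2 and C5, and is a stereocentre. The chlorine stays on C5, next to C8, and the hydrogen stays on C4, next to N6.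

No structure was relaxed in a solvent: each number there rests on single points at the gas-phase geometries and is set against the gas phase; energies are electronic, at B3LYP-D3(BJ)/def2-SVP, the barrier counted from the complex of the two partners; 0.5 kcal/mol or less counts as about the same. The calculation gives this step a barrier of 11.7 kcal/mol in the gas phase. In acetonitrile the conductor-like model raises the barrier by 0.1 kcal/mol and SMD lowers it by 0.4 kcal/mol: both count as about the same as in the gas phase. In toluene the conductor-like model raises the barrier by 0.1 kcal/mol and SMD lowers it by 0.1 kcal/mol: both count as about the same as in the gas phase. In the conductor-like model the barrier comes out about the same in acetonitrile and in toluene: 0.0 kcal/mol apart. The charges are IAO charges. The labelled atoms are C8, N2 and N6 of the diazo compound and C4 and C5 of the alkyne as drawn: C8-C5 and N6-C4 form, C8-N2 drops to a single bond and C5-C4 drops to a double bond. At the transition state the labelled atoms bear 0.12 e less charge, signs aside, than at the reactant end of the path. In every 100 steps computed alike whose labelled atoms bear over 0.10 e less charge, signs aside, at the transition state, acetonitrile in the conductor-like model lowers the barrier in 31, raises it in 33 and leaves it about the same in 36: this step belongs to the 36 with about the same barrier; in SMD acetonitrile leaves this step's barrier about the same.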